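`CCC[CH2:3][OH:4].Brc1ccc([N:7]=[CH2:5])cc1`

H3-C5, H4-N7, H3-C3 and O4-H4 are the bonds that have to be made or broken in the reaction as drawn, `CCC[CH2:3][OH:4].Brc1ccc([N:7]=[CH2:5])cc1>>CCC[CH:3]=[O:4].Brc1ccc([NH:7][CH3:5])cc1`.

The step drawn here, read from left to right, is an uncatalysed transfer of two hydrogens from an alcohol to an imine.

On the left stands the alcohol `CCC[CH2:3][OH:4]`, an unbranched chain of four carbons whose end carbon C3 carries O4, H3 and one further hydrogen, with H4 on O4. Beside it stands the imine `[CH2:5]=[N:7]c1ccc(Br)cc1`: C5 is a methylene end, double-bonded to N7, and N7 is attached to a benzene ring with a bromine atom para to that attachment. H3 passes from C3 to C5: H3-C3 breaks and H3-C5 forms. H4 passes from O4 to N7: O4-H4 breaks and H4-N7 forms. C3-O4 rises to a double bond, and C5-N7 drops to a single bond. On the right stand the aldehyde `CCC[CH:3]=[O:4]`, in which C3 bears one hydrogen and a propyl chain beside its double bond to O4, and the amine `[CH3:5][NH:7]c1ccc(Br)cc1`, in which C5 is a methyl group on N7 and N7 bears the former H4 and the bromophenyl ring.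

The geometries come from B3LYP-D3(BJ)/def2-SVP and stay the same at both levels; by reaction energy is meant the difference between the separate, relaxed molecules of the two sides; all energies are electronic energies in the gas phase.

For this step the calculation gives a reaction energy of -11.8 kcal/mol at M06-2X/def2-TZVP and of -12.6 kcal/mol at ωB97M-V/def2-TZVP, a shift of -0.8 kcal/mol.

Over 188 counted steps of this class, the shift has its median at -1.2 kcal/mol; -1.6 kcal/mol to -0.9 kcal/mol holds eight of ten; among those counted, this step lies over that span.

With a further step of this class in hand, the estimate of the reaction energy at ωB97M-V/def2-TZVP is the value at M06-2X/def2-TZVP less 1.2 kcal/mol; 0.4 kcal/mol is the margin, that span's farthest reach from its median; the margin tells how well the one level can stand in for the other in this class, not how accurate either is.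

This step by the rule: -11.8 kcal/mol less 1.2 kcal/mol comes to -13.0 kcal/mol, against -12.6 kcal/mol at ωB97M-V/def2-TZVP; the two values lie 0.4 kcal/mol apart, inside the margin; taken over unchanged, the value at M06-2X/def2-TZVP would lie 0.8 kcal/mol from the one at ωB97M-V/def2-TZVP; since the margin is the span's longer side, a step beyond the end nearer the median can still lie inside it.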